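Start with what is drawn. The reactant `[N:7]#[C:1][C@H](N)C1C[CH2:4]1` has one stereocentre that carries three groups: an amino group, a cyano group and a cyclopropyl ring. The cyano carbon is C1 and its nitrogen is N7. C4 is a methylene carbon of the three-membered ring, one position away from the ring carbon that is joined to the stereocentre, and H4 is a hydrogen on it. With labels the step is `N[C@H](C1C[CH2:4]1)[C:1]#[N:7]>>N[C@@H]1[C@@H]2C[C@@H:4]2/[C:1]1=[N:7]\[H]`. In the product `[H]/[N:7]=[C:1]1\[C@H:4]2C[C@H]2[C@H]1N` the hydrogen sits on nitrogen, and the former cyano carbon is tied to the cyclopropane. Three bonds change as drawn. C1-C4 forms. N7-H4 forms. C4-H4 breaks. The triple bond between C1 and N7 is drawn as a double bond in the product. C1, the stereocentre, the ring carbon next to it and C4 make up a new four-membered ring, so the product is a bicycle in which that ring shares an edge with the cyclopropane. The reacting atoms C1, C4, H4 and N7 themselves form a ring of four in the transition state.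

What would one expect from these drawings alone? The forecaster reasoned that a firm bond to hydrogen on a cyclopropane carbon and one pi bond of the cyano group would be traded for a bond to nitrogen and an awkward ring bond. It expected a very costly climb, and it thought that the amino group was too remote from C1 and N7 to help with any developing charge. The forecaster argued that C4-H4 would have to lengthen considerably before nitrogen could take up the hydrogen, so that C4-H4 should change before N7-H4. It expected the closure of C1-C4 to trail both hydrogen events. The forecaster judged the step to be strongly uphill, so the transition state should come late and look like the product. With the hydrogen moved over before the carbons join, the path should in the forecaster's view run in two stages through its single transition state.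

Now walk the path. Two conventions are needed: unless something else is named, an energy here is an electronic energy at B3LYP-D3(BJ)/def2-SVP in the gas phase, and a barrier is counted from the minimum at the reactant end of the path, and the bond orders are of Wiberg's kind, in the IAO basis. Near the reactant end, look at where H4 stands relative to C4 and N7: 6% into the stretch of the path in which the bonds change, the electronic energy at B3LYP-D3(BJ)/def2-SVP in the gas phase stands at 42.4 kcal/mol above the minimum at the reactant end of the path; C1-C4 is 2.13 Å long (bond order 0.05), N7-H4 is 1.94 Å long (0.01), C4-H4 is 1.07 Å long (0.83).

How high is the top? The calculation gives a barrier of 101.0 kcal/mol in electronic energy above the minimum at the reactant end of the path at B3LYP-D3(BJ)/def2-SVP in the gas phase. Beside it stands a barrier of 103.1 kcal/mol in electronic energy above the minimum at the reactant end of the path at ωB97M-V/def2-TZVP//B3LYP-D3(BJ)/def2-SVP in the gas phase. On the height: the blind forecast of 65.0 kcal/mol for the barrier in electronic energy above the minimum at the reactant end of the path at B3LYP-D3(BJ)/def2-SVP in the gas phase came out 36.0 kcal/mol too low.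

Where does the top lie? The transition state comes at 43% of the stretch of the path in which the bonds change. On its position: the blind forecast that the transition state would be late does not hold: judged by how far the bond changes have come, the transition state is central.

Beyond the top, look again at the hydrogen and at the distance between the two carbons: 72% into the stretch of the path in which the bonds change, the electronic energy at B3LYP-D3(BJ)/def2-SVP in the gas phase stands at 66.2 kcal/mol above the minimum at the reactant end of the path; C1-C4 is 1.94 Å long (bond order 0.78), N7-H4 is 1.04 Å long (0.82), C4-H4 is 2.27 Å long (0.00).

What remains is the sequence of the bond changes. For the carbon partners the calculation finds that along the path C4-H4 changes before C1-C4. On the two bonds to hydrogen: the blind forecast that C4-H4 would change before N7-H4 along the path stays open: the calculation does not settle it. On the shape of the path: the forecast that the path would run in two stages does not hold: along the path the bonds change in one stage.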